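Which bonds have to be made and broken in `FC(F)(F)/[C:1]([CH:5]=[CH2:3])=[CH:7]\COC/[CH:2]=[CH:8]/C(F)(F)F>>FC(F)(F)[C:1]1=[CH:5][CH2:3][C@H:8](C(F)(F)F)[C@H:2]2COC[C@@H:7]12`, and how high is the barrier of this step?

The step drawn here, read from left to right, is an intramolecular Diels-Alder reaction.

Two new bonds have to form: C3-C8 forms at one end of the diene, and C7-C2 forms at the other. No bond breaks outright; the other four changes are changes of order. C3-C5 drops to a single bond, C1-C7 drops to a single bond, C8-C2 drops to a single bond, and C5-C1 rises to a double bond.

The reactant is one open-chain molecule that holds both partners. The four diene carbons run in the order C3, C5, C1, C7. C3 is a terminal methylene end, double-bonded to C5, which carries one hydrogen and joins C1 by a single bond. C1 carries a trifluoromethyl group and is double-bonded to C7, which carries one hydrogen. The dienophile is the double bond between C2 and C8, and each of these atoms carries one hydrogen. C8 also carries a trifluoromethyl group. C2 carries a methylene group, which leads through the ether oxygen and another methylene group to C7. That chain of three atoms is the link between diene and dienophile.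

In the product, a six-membered carbon ring of C1, C5, C3, C8, C2 and C7 is new. The link has closed with C2 and C7 into a five-membered ring holding the oxygen, and the two rings share the C7-C2 bond. C1 keeps its trifluoromethyl group and now bears the ring's one double bond, to C5. C3 is a ring methylene, C8 bears one hydrogen and its trifluoromethyl group, and C2 and C7 each bear one hydrogen and a methylene group of the link. C8, C2 and C7 are stereocentres as drawn.

In this class one molecule passes through the saddle point; level, geometries and harmonic frequencies: B3LYP-D3(BJ)/def2-SVP; an ideal gas, 298.15 K, 1 atm; barriers count from the reactant at its lowest located minimum. Added here are the changes in zero-point energy and thermal enthalpy and the entropy term, which is minus the temperature times the change in entropy. This reaction's barrier: 18.0 kcal/mol in electronic energy, 20.9 kcal/mol in free energy; the correction is +2.9 kcal/mol. One molecule keeps its translation and nearly all its rotation: the entropy term alone comes to +3.4 kcal/mol. Four in five of 338 counted reactions of the class show a correction from +2.8 kcal/mol to +5.1 kcal/mol, median +4.1 kcal/mol; here it lies inside that range. Adding 4.1 kcal/mol to the electronic barrier of each of these reactions gave the one in free energy to within 1.3 kcal/mol in at least four cases in five: the margin to keep. This reaction's own sum, 22.1 kcal/mol, misses the computed 20.9 kcal/mol by 1.2 kcal/mol: inside the margin.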